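The bonds to make and break, called by their atom labels, can be read from the reaction as drawn: `CC(=O)[N-:2][N+:9](C)=[CH2:8].C[C:4]#[C:5]CC#N>>CC(=O)[N:2]1[N:9](C)[CH2:8][C:5](CC#N)=[C:4]1C`. As drawn, from left to right, this step is a 1,3-dipolar cycloaddition of an azomethine imine to an alkyne. Two bonds form, C8-C5 and N2-C4, and none breaks, so every atom of both partners ends up in one molecule. On the left, `[CH2:8]=[N+:9](C)[N-:2]C(C)=O` is an open chain with its two nitrogens joined to each other. N2 carries the formal negative charge and an acetyl group. N9 carries the formal positive charge and a methyl group, and its double bond runs to C8, a methylene end. The other partner, `C[C:4]#[C:5]CC#N`, is a nitrile with an internal triple bond: C4 bears a methyl group, and C5 bears a cyanomethyl group, which places the cyano group one carbon away from C5. On the right stands `CC(=O)[N:2]1[C:4](C)=[C:5](CC#N)[CH2:8][N:9]1C`, a neutral five-membered ring of two nitrogens and three carbons. C8-N9 drops to a single bond, and C8 becomes a ring methylene between N9 and C5. The triple bond C5-C4 is a double bond in the product, and it lies inside the ring, with C4 bonded to the acetyl-bearing N2.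

Electronic energies in the gas phase are used throughout; by reaction energy is meant the difference between the separate, relaxed molecules of the two sides; only the level of the energy changes: the geometries are those of B3LYP-D3(BJ)/def2-SVP. This step's reaction energy is -65.6 kcal/mol at B3LYP-D3(BJ)/def2-SVP and -64.6 kcal/mol at ωB97M-V/def2-TZVP, a shift of +1.0 kcal/mol. Over 137 counted steps of this class, the median shift is +1.7 kcal/mol and eight of ten fall between +0.7 kcal/mol and +2.8 kcal/mol; this step, one of those counted, lies inside that span. For a further step of this class, the class's rule gives its reaction energy at ωB97M-V/def2-TZVP as the one at B3LYP-D3(BJ)/def2-SVP plus 1.7 kcal/mol; the margin is 1.1 kcal/mol, that span's farthest reach from its median; the margin is on the shift between the two levels alone, not on how accurate either level is. Worked on this step, -65.6 kcal/mol plus 1.7 kcal/mol makes -63.9 kcal/mol, against -64.6 kcal/mol at ωB97M-V/def2-TZVP, 0.7 kcal/mol away, inside the margin.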